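`C[c:2]1o[c:5](N)[cH:7][cH:6]1`

How does this five-membered ring become its product, and what barrier does that step carry in two kinds of calculation?

Start with the groups at the reacting atoms: C2 bears a methyl group, C5 bears an amino group, and C6 and C7 each bear one hydrogen. The step as drawn is `C[c:2]1o[c:5](N)[cH:7][cH:6]1>>C[C@@:2]12O[C@:5]1(N)[CH:7]=[CH:6]2`. What changes in this step is this: a carbon-carbon bond forms, an aromatic carbon-carbon bond becomes a double bond, two aromatic carbon-carbon bonds become single bonds and two aromatic carbon-oxygen bonds become single bonds; the class of this step holds steps that start from one molecule, taken from a public data set and computed anew, that share one pattern of such changes with it. For the class it counts which bonds change and which of them share an atom, nothing else in the molecule; no member has more than 10 non-hydrogen atoms.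

The reactant is a furan, an aromatic ring of five atoms: one oxygen and four carbons. C2 and C5 are the two carbons bonded to the oxygen, C2 is also bonded to C6, and C5 to C7. C5-C2 forms, joining the two carbons on either side of the oxygen. C5-C7 drops to a single bond, C2-C6 drops to a single bond, and C7-C6 rises to a double bond. The product has two rings that share the new bond: an epoxide of three atoms and a cyclobutene of four carbons, which holds the double bond. C2 now bears the methyl group, the oxygen, C5 and C6; C5 bears the amino group, the oxygen, C2 and C7. Both are drawn as stereocentres.

Barriers from the minimum at the reactant end of the path, in electronic energy, in the gas phase, on geometries optimised at B3LYP-D3(BJ)/def2-SVP. At B3LYP-D3(BJ)/def2-SVP this step's barrier is 91.2 kcal/mol, at ωB97M-V/def2-TZVP 89.5 kcal/mol: a move by -1.7 kcal/mol. Its class, 61 steps computed alike, has a median of -2.3 kcal/mol for that change, with eight of ten from -3.2 kcal/mol to -1.2 kcal/mol: this step lies inside that span. Take the barrier at B3LYP-D3(BJ)/def2-SVP of a next step computed alike and add the median of its class; the barrier at ωB97M-V/def2-TZVP should lie within 1.1 kcal/mol of that: in the class itself that held for eight of ten or more of the steps. This step's own barriers, 91.2 kcal/mol at B3LYP-D3(BJ)/def2-SVP and 89.5 kcal/mol at ωB97M-V/def2-TZVP, differ by 1.7 kcal/mol; the class's median added gives a sum of 88.9 kcal/mol, 0.6 kcal/mol away: within the allowance. This step is one of the 61 steps counted.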